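What has to be made here, and what has to be broken? The step as drawn is `Fc1cc(F)cc(-c2cnc[c:9]([N:1]=[N+:6]=[N-:7])[n:2]2)c1>>Fc1cc(F)cc(-c2cnc[c:9]3[n:1][n:6][n:7][n:2]23)c1`. N2-N7 is the one bond that forms, and the drawing shows no bond breaking at all. N2 is a nitrogen of the six-membered ring, bonded to C9 and to the carbon that bears the difluorophenyl group. N7 is the end nitrogen of the azide chain N1, N6, N7 on C9. Closing N2-N7 makes a new ring of five atoms: C9, N1, N6, N7 and N2. C9-N1 is drawn single on the left and gains double-bond character on the right. N6-N7, drawn double in the azide, is a ring bond in the product.

The step drawn here, read from left to right, is an azide-tetrazole ring closure.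

A sceptic asks three things of such a step: how high is the saddle point, where does the product lie, and how far do those two answers differ from level to level? The structures have to come from somewhere. The saddle point and the minima on both sides were optimised at B3LYP-D3(BJ)/def2-SVP in the gas phase, and every other level here is a single point on those structures. Unless the sentence names something else, read every energy as electronic energy at B3LYP-D3(BJ)/def2-SVP in the gas phase and every barrier as measured from the reactant at its lowest located minimum.

How high is the saddle point at the level of the optimisation? The calculation finds a barrier of 22.0 kcal/mol in electronic energy above the reactant at its lowest located minimum at B3LYP-D3(BJ)/def2-SVP in the gas phase. And the product? The step carries a reaction energy that comes to 5.2 kcal/mol in electronic energy between the reactant and the product, each at its lowest located minimum at B3LYP-D3(BJ)/def2-SVP in the gas phase.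

What do the other levels say, taken one at a time? Begin with the one that keeps the basis set of the optimisation: what does B3LYP/def2-SVP return? The single point there yields a barrier of 23.1 kcal/mol in electronic energy above the reactant at its lowest located minimum at B3LYP/def2-SVP//B3LYP-D3(BJ)/def2-SVP in the gas phase. For the product end it yields a reaction energy that comes to 6.5 kcal/mol in electronic energy between the reactant and the product, each at its lowest located minimum at B3LYP/def2-SVP//B3LYP-D3(BJ)/def2-SVP in the gas phase. Going from B3LYP-D3(BJ)/def2-SVP to B3LYP/def2-SVP//B3LYP-D3(BJ)/def2-SVP, in electronic energy in the gas phase, raises the barrier, counted from the reactant at its lowest located minimum, by 1.1 kcal/mol.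

Now the basis set has to be tested: what becomes of the step at B3LYP-D3(BJ)/6-31G(d)? Here the step has a barrier of 18.6 kcal/mol in electronic energy above the reactant at its lowest located minimum at B3LYP-D3(BJ)/6-31G(d)//B3LYP-D3(BJ)/def2-SVP in the gas phase. The product end stands at a reaction energy that comes to 1.0 kcal/mol in electronic energy between the reactant and the product, each at its lowest located minimum at B3LYP-D3(BJ)/6-31G(d)//B3LYP-D3(BJ)/def2-SVP in the gas phase. Going from B3LYP-D3(BJ)/def2-SVP to B3LYP-D3(BJ)/6-31G(d)//B3LYP-D3(BJ)/def2-SVP, in electronic energy in the gas phase, lowers the barrier, counted from the reactant at its lowest located minimum, by 3.4 kcal/mol.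

One name remains, and it shares that basis set: what does M06-2X/6-31G(d) return? The final single point yields a barrier of 22.1 kcal/mol in electronic energy above the reactant at its lowest located minimum at M06-2X/6-31G(d)//B3LYP-D3(BJ)/def2-SVP in the gas phase. Its product end comes with a reaction energy that comes to -1.6 kcal/mol in electronic energy between the reactant and the product, each at its lowest located minimum at M06-2X/6-31G(d)//B3LYP-D3(BJ)/def2-SVP in the gas phase. Going from B3LYP-D3(BJ)/def2-SVP to M06-2X/6-31G(d)//B3LYP-D3(BJ)/def2-SVP, in electronic energy in the gas phase, moves the barrier, counted from the reactant at its lowest located minimum, by 0.1 kcal/mol: the two values count as about the same.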